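`C[C:7]#[N+:6][O-:1].COB(OC)[C:8]#[CH:2]>>COB(OC)[c:8]1[o:1][n:6][c:7](C)[cH:2]1`

`Cl[C:7]#[N+:6][O-:1].COB(OC)[C:8]#[CH:2]>>COB(OC)[c:8]1[o:1][n:6][c:7](Cl)[cH:2]1`

The two reactions shown share their class: either one, taken from left to right as drawn, is a 1,3-dipolar cycloaddition of a nitrile oxide to an alkyne.

Same in both: the alkyne partner, whose triple bond joins C2, carrying its hydrogen, to C8, carrying the dimethoxyboryl group. Each left-hand side holds two separate molecules, this alkyne and a nitrile oxide, where C7 is triply bonded to N6, N6 has a formal plus charge and O1 a formal minus charge. Each right-hand side holds one molecule, a five-membered ring running O1, N6, C7, C2, C8, with the dimethoxyboryl group on C8 and no formal charges left. Note the new bonds: C7-C2 forms and O1-C8 forms, which makes two bonds that the left-hand side lacks. Gone are the two triple bonds, C7-N6 and C2-C8; those atom pairs stay connected, as bonds of the ring. The one group that is changed sits on C7: a methyl group in the methyl member, a chlorine atom in the chloro member. So it stands directly on an atom whose bonds change, on both sides of the arrow. On the left, C7 carries it at the end of the nitrile oxide. On the right, C7 carries it in the ring, between N6 and C2.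

Neither the kind of energy nor the medium changes: each number is an electronic reaction energy in the gas phase; reaction energies are ranked with their signs, the more negative being the lower, and not ranked at 1.0 kcal/mol or less apart; at neither level is a structure relaxed again: reactants and products stand as optimised at B3LYP-D3(BJ)/def2-SVP; for both members the reaction energy is taken between the separate, relaxed molecules of the two sides, right-hand side less left-hand side.

The methyl member's reaction energy at M06-2X/def2-TZVP amounts to -75.9 kcal/mol, the chloro member's to -87.3 kcal/mol; the chloro member's reaction energy is the lower of the two, by 11.4 kcal/mol.

For the reaction energy at ωB97M-V/def2-TZVP the calculation returns -80.1 kcal/mol for the methyl member and -91.5 kcal/mol for the chloro member, so that the chloro member lies 11.4 kcal/mol lower.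

The chloro member's reaction energy less the methyl member's equals the energy of an exchange on paper, in which the chloro member's reaction runs forwards and the methyl member's backwards.

From M06-2X/def2-TZVP to ωB97M-V/def2-TZVP, -4.2 kcal/mol is the shift of the methyl member's reaction energy and -4.2 kcal/mol that of the chloro member's; the difference is -11.4 kcal/mol both times: unchanged to the tenth.

From 172 reactions of this class 245 pairs were formed and counted: this change of level shifts a reaction energy by 4.9 kcal/mol and the difference within a pair by 0.2 kcal/mol, median sizes; in eight pairs out of ten the difference changes by at most 0.6 kcal/mol; 154 pairs can be ranked at M06-2X/def2-TZVP, and at ωB97M-V/def2-TZVP the ranking is unchanged in 141, reversed in none and lost, as too close, in 13; this pair was itself counted for the class.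

Looking ahead to the next pair of this class, estimate the difference at ωB97M-V/def2-TZVP by the one at M06-2X/def2-TZVP; eight times out of ten the two lie within 0.6 kcal/mol; in 141 of the 154 ranked pairs the lower member stays the same; single reaction energies are shifted at least twice as much, 4.9 kcal/mol against 0.2 kcal/mol in the median; agreement between the two settings is counted; the accuracy of either level is a separate matter.

In this pair the difference is the same to the tenth at both settings, within the rule's 0.6 kcal/mol; and the chloro member keeps the lower reaction energy from M06-2X/def2-TZVP to ωB97M-V/def2-TZVP.

How often such an estimate holds was counted on some computed cases of the class; for further cases it may hold less often.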